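`C=[C:2](O)[CH:7](O)[C:1](N)=[O:4]`

C2-O4 forms and C7-C2 breaks: those are the two bonds that matter in going from `C=[C:2](O)[CH:7](O)[C:1](N)=[O:4]` to `C=[C:2](O)[O:4]/[C:1](N)=[CH:7]/O`. In the starting material C2 is the carbon of the enol unit that carries a hydroxyl group and a terminal methylene. It is bonded to C7, the carbon with its own hydroxyl group, and C7 is bonded to the amide carbon C1. So the whole enol fragment has to leave C7 and land on the amide oxygen O4. Along the way C7-C1 rises to a double bond and C1-O4 drops to a single bond, which turns the amide into an enol ether with the amino group still on C1. At the saddle point the reacting atoms C2, C7, C1 and O4 form a ring of four atoms. That saddle point and the minima on both sides of it were optimised at B3LYP-D3(BJ)/def2-SVP; the other levels are single points on those structures.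

What does a carbon shift of this kind cost? How does the answer read when the energies are taken at another level? What does the product cost against the starting material?

A word on conventions comes before any energy: energies are given in electronic energy at B3LYP-D3(BJ)/def2-SVP in the gas phase, unless something else is named, and a barrier is counted from the minimum at the reactant end of the path. For the migration of C2 from carbon to oxygen, the barrier in electronic energy above the minimum at the reactant end of the path in the gas phase, always with the saddle point and the minima on both sides as optimised at B3LYP-D3(BJ)/def2-SVP, comes to 83.3 kcal/mol at B3LYP-D3(BJ)/def2-SVP, 82.5 kcal/mol at B3LYP/def2-SVP and 83.8 kcal/mol at M06-2X/def2-TZVP.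

Then the energy of the product side. The geometry's own level yields a reaction energy in electronic energy between the minima at the two ends of the path at B3LYP-D3(BJ)/def2-SVP in the gas phase that comes to 35.2 kcal/mol. The single point with the same basis set has a reaction energy in electronic energy between the minima at the two ends of the path at B3LYP/def2-SVP//B3LYP-D3(BJ)/def2-SVP in the gas phase that comes to 34.2 kcal/mol. The third level returns a reaction energy in electronic energy between the minima at the two ends of the path at M06-2X/def2-TZVP//B3LYP-D3(BJ)/def2-SVP in the gas phase that comes to 32.9 kcal/mol.

Now the barrier shifts, in the same order of levels. Set against B3LYP-D3(BJ)/def2-SVP, B3LYP/def2-SVP//B3LYP-D3(BJ)/def2-SVP moves the barrier, counted from the minimum at the reactant end of the path, by 0.7 kcal/mol, which counts as about the same, both in electronic energy in the gas phase. Set against B3LYP-D3(BJ)/def2-SVP, M06-2X/def2-TZVP//B3LYP-D3(BJ)/def2-SVP moves the barrier, counted from the minimum at the reactant end of the path, by 0.5 kcal/mol, which counts as about the same, both in electronic energy in the gas phase.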